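Let us start with what the forecaster could see: the structures, the bonds that change, the level, the medium and the question asked. What it could not see was any number from the calculation. It had no energy and no distance to lean on, and for the next few minutes you are in the same position. Here is the reaction as drawn: `CCC(=O)c1cc(C)[n:8][c:3]([N:1]=[N+:7]=[N-:9])c1>>CCC(=O)c1cc(C)[n:8]2[c:3](c1)[n:1][n:7][n:9]2`. As drawn, from left to right, this step is an azide-tetrazole ring closure.

What can you read off the drawing? The starting molecule has one six-membered ring. The azide group hangs on C3 through N1, N7 stands in the middle of that group, and N9 is its far end. C3 sits next to the ring nitrogen N8. A propanoyl group stands para to N8, and a methyl group sits on the ring carbon on the other side of N8. N8-N9 forms, and this new bond closes the second ring. The product has a five-membered ring of four nitrogens and one carbon, fused to the six-membered ring.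

What would somebody reason from this alone? The forecaster pictured N8 as the nucleophile, with its lone pair attacking N9. It reasoned that the propanoyl group would drain electron density from exactly that nitrogen. The methyl group was thought to offset this in part. The forecaster concluded that the barrier should stand somewhat above that of an unsubstituted ring, and it guessed a figure for it. The forecaster judged that the new ring would bring a gain. It thought that the old ring would give some of that gain back, and it concluded that the driving force would stay limited. From this the forecaster inferred a central transition state. The N8-N9 distance should then have come in from a nonbonded separation toward the final bond, and the forecaster guessed a value for it.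

Now open the calculation. Unless something else is named, barriers are counted from the minimum at the reactant end of the path and given in enthalpy, in the gas phase, at B3LYP-D3(BJ)/def2-TZVP//B3LYP-D3(BJ)/def2-SVP. How much does the surrounding medium move the climb? At B3LYP-D3(BJ)/def2-SVP, in electronic energy, the SMD (solvation model based on density) continuum model of acetonitrile in place of the gas phase lowers the barrier, counted from the minimum at the reactant end of the path, by 1.9 kcal/mol. At B3LYP-D3(BJ)/def2-SVP, in electronic energy, the SMD (solvation model based on density) continuum model of toluene in place of the gas phase lowers the barrier, counted from the minimum at the reactant end of the path, by 1.3 kcal/mol. And how much does the choice of method matter? With the saddle point and the minima on both sides kept as optimised at B3LYP-D3(BJ)/def2-SVP, the barrier in enthalpy above the minimum at the reactant end of the path in the gas phase comes to 18.6 kcal/mol at B3LYP-D3(BJ)/def2-SVP, 16.7 kcal/mol at B3LYP/6-31G(d), 19.4 kcal/mol at M06-2X/6-31G(d), 20.0 kcal/mol at ωB97X-D/def2-SVP and 18.6 kcal/mol at B3LYP-D3(BJ)/def2-TZVP. The blind forecast of 25.0 kcal/mol for the barrier in enthalpy above the minimum at the reactant end of the path at B3LYP-D3(BJ)/def2-TZVP//B3LYP-D3(BJ)/def2-SVP in the gas phase proved 6.4 kcal/mol too high.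

What separates the two ends of the path? The calculation has a -0.6 kcal/mol reaction energy between the minima at the two ends of the path, in enthalpy at B3LYP-D3(BJ)/def2-TZVP//B3LYP-D3(BJ)/def2-SVP in the gas phase. The path has a single stage.

Now to the saddle point itself, where the ring is closing. Which distance do you look at? The new bond comes to mind at once. The optimised saddle point has an N8-N9 distance of 2.00 Å at the transition state, and the closed ring has an N8-N9 distance of 1.35 Å at the product end of the path. The blind forecast of 2.05 Å for N8-N9 at the transition state proved 0.05 Å too long, which counts as a hit.

Next, the electrons. By bond order is meant the Wiberg bond order in the IAO basis, by charge the IAO charge, at B3LYP-D3(BJ)/def2-SVP. Watch the two atoms of the new bond. The calculation places a charge of -0.32 e on N8 at the reactant end of the path and then a charge of -0.20 e on N8 at the transition state. Beside them stand a charge of -0.13 e on N9 at the reactant end of the path and then a charge of -0.07 e on N9 at the transition state. At the saddle point the bonds to watch are N8-N9 with a bond order of 0.43, C3-N1 with a bond order of 1.17 and N7-N9 with a bond order of 2.10. How far has the new bond come? N8-N9 has covered 35% of the way to its product bond order. The blind forecast that the transition state would be central does not hold: the saddle point is early.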